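`C/[C:7]([CH3:6])=[CH:2]/[CH:5]=[N:3]/c1cccc([N+](=O)[O-])c1`

The bond to be made is H6-N3 and the bond to be broken is H6-C6, in the reaction `C/[C:7]([CH3:6])=[CH:2]/[CH:5]=[N:3]/c1cccc([N+](=O)[O-])c1>>C[C:7](=[CH2:6])/[CH:2]=[CH:5]\[NH:3]c1cccc([N+](=O)[O-])c1`. As drawn, from left to right, this step is a [1,5] sigmatropic shift of hydrogen from a methyl group, cis to the imine carbon and facing the lone pair of nitrogen, to the nitrogen of a 1-azadiene, giving a dienamine. The reactant is a neutral imine in which N3 carries a meta-nitrophenyl group and is double-bonded to C5; C5 is singly bonded to C2, and C2 is double-bonded to C7. C7 carries two methyl groups: the labelled one, with carbon C6, holds H6, and the other has no labelled atom. The product is a neutral dienamine, an isomer of the reactant, with the same chain of C6, C7, C2, C5 and N3. H6 stands at the C6 end of this five-atom chain in the reactant and at the N3 end in the product. C6 has three hydrogens on the reactant side and two on the product side, where it is a methylene end; N3 has no hydrogen on the reactant side and one on the product side. C6-C7 rises to a double bond, and C2-C5 rises to a double bond. C7-C2 drops to a single bond, and C5-N3 drops to a single bond. As drawn, the imine double bond of the reactant has C2 and the aryl group on opposite sides, and the new double bond between C2 and C5 has C7 and N3 on the same side. The class is one in which one molecule becomes another; each reaction energy is the difference between the reactant and the product, each at its lowest located minimum: what the product side has, less what the reactant side has; the geometries, the harmonic frequencies and the energies all come from one level, B3LYP-D3(BJ)/def2-SVP in the gas phase. This step's reaction energy: 2.0 kcal/mol in electronic energy, 2.8 kcal/mol with zero-point energy; the correction is +0.8 kcal/mol. Zero-point energy is what vibrations hold even at absolute zero; no molecule is gained or lost here, so the correction reflects stiffer or softer vibrations, not more or fewer of them. Leaving the class aside and counting all 14,077 computed steps in which one molecule becomes another, none larger than 26 non-hydrogen atoms, around a median of 0.0 kcal/mol, four in five of the corrections lie from -0.9 kcal/mol to +1.8 kcal/mol; without a class to go by, the estimate is the electronic reaction energy itself, give or take 1.8 kcal/mol. In this one class 71 steps are counted: median correction +0.9 kcal/mol, four fifths of them between +0.8 kcal/mol and +1.2 kcal/mol; this step lies at the lower end of that range. On a further step of the class the estimate of the reaction energy with zero-point energy is its electronic reaction energy plus 0.9 kcal/mol, give or take 0.3 kcal/mol (how far that range reaches from its median); it is the correction's spread that the margin measures: how accurate the reaction energy is at this level is another matter. This step by the coarser rule: 2.0 kcal/mol unchanged, against 2.8 kcal/mol from the calculation, a gap of 0.8 kcal/mol, inside that rule's margin of 1.8 kcal/mol. With the class's median instead, 2.0 kcal/mol plus 0.9 kcal/mol makes 2.9 kcal/mol, 0.1 kcal/mol away from the computed 2.8 kcal/mol, inside the class's margin of 0.3 kcal/mol; on this step the class's rule is the closer of the two.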